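`Cl[C:5]([CH:1]=[C:3]=[O:4])=[O:8].CCOC[CH:10]=[O:9]`

What does exchanging the chloro group on C5 for a methyl group do to the barrier and to the transition state of this ring-forming step?

In `Cl[C:5]([CH:1]=[C:3]=[O:4])=[O:8].CCOC[CH:10]=[O:9]>>CCOC[C@@H:10]1[O:8][C:5](Cl)=[CH:1][C:3](=[O:4])[O:9]1` two bonds form, O8-C10 and C3-O9. O8-C5, C1-C3 and C10-O9 each drop to a single bond, and C5-C1 rises to a double bond. The ring drawn in the product has six members. The methyl member keeps the partner `CCOCC=O` and all of these labels; `CC(=O)C=C=O` stands in the place of `O=C=CC(=O)Cl`.

The varied group sits on C5. That atom is an end of O8-C5 and of C5-C1, and it carries O8, one end of the new bond O8-C10. C3, one end of the other new bond, is joined to C5 through C1. The group therefore sits on an atom that changes its bonds, next to one forming bond and two bonds from the other.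

Two questions are open. How high is the barrier in each member? And at the transition state, how far has each new bond come, and how evenly do the two change?

For the energies, the level is ωB97M-V/def2-TZVP//B3LYP-D3(BJ)/def2-SVP in the gas phase and the energies are given in electronic energy, unless something else is named; a barrier is counted from the separated molecules. In the calculation, from the chloro member to the methyl member the barrier in electronic energy above the separated molecules at ωB97M-V/def2-TZVP//B3LYP-D3(BJ)/def2-SVP in the gas phase goes down by 1.6 kcal/mol, from 6.3 kcal/mol to 4.7 kcal/mol. Beside that stands a second comparison of the two barriers: the barrier in electronic energy above the separated molecules at B3LYP-D3(BJ)/def2-SVP in the gas phase for the chloro member, 0.2 kcal/mol, is higher than that for the methyl member, -2.3 kcal/mol.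

Now to the two transition states, bond by bond. For this reading, by bond order is meant the Wiberg bond order in the IAO basis, at B3LYP-D3(BJ)/def2-SVP. On the path, the transition state is early in both members.

The group stands next to O8. The bond to ask about now is O8-C10: how far has it come in each member? The share of its change in bond order that O8-C10 has made at the transition state of the chloro member, 19%, and that at the transition state of the methyl member, 16%, are about the same. The next bond to ask about is C3-O9, at the other end of the chain through C1. The share of its change in bond order that C3-O9 has made at the transition state of the chloro member, 41%, is larger than that at the transition state of the methyl member, 24%. Taking the two bonds of one member against each other, at the transition state of the chloro member, O8-C10 is less advanced than C3-O9. For both new bonds at once, the mean share of their change in bond order that the two forming bonds have made at the transition state of the chloro member, 30%, is larger than that at the transition state of the methyl member, 20%.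

How evenly do the two bonds change? The synchronicity at the transition state of the chloro member, 0.62, is smaller than that at the transition state of the methyl member, 0.80.

Where does the step end? It ends at the ring drawn above, and the reaction energy in electronic energy between the separate, relaxed molecules of the two sides at ωB97M-V/def2-TZVP//B3LYP-D3(BJ)/def2-SVP in the gas phase for the methyl member, -33.0 kcal/mol, is lower than that for the chloro member, -21.3 kcal/mol.

Which change in bond order at the transition state goes with the barrier in this pair? In this pair the lower barrier in electronic energy above the separated molecules at ωB97M-V/def2-TZVP//B3LYP-D3(BJ)/def2-SVP in the gas phase goes with the smaller share of its change in bond order that C3-O9 has made at the transition state.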